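Question: methane adds over the nitrogen-carbon double bond of two acyl isocyanates that differ in one group; what does that change do to the barrier and to the transition state?

Read the structures as drawn. In the (methylideneamino)carbonyl member the reaction is `[CH4:9].C=NC(=O)[N:4]=[C:7]=O>>C=NC(=O)[NH:4][C:7](=O)[CH3:9]`, in the acetyl member `CC(=O)[N:4]=[C:7]=O.[CH4:9]>>CC(=O)[NH:4][C:7](=O)[CH3:9]`. In both, methane gives up H9 and C9. C9-H9 breaks, N4-H9 forms, C9-C7 forms, and N4-C7 drops to a single bond. The reacting atoms form a ring of four atoms at the transition state. N4 carries a carbonyl group in both members, and C7 carries its own oxygen. The one change sits on the carbonyl carbon attached to N4: a methyl group in the acetyl member, a methylideneamino group bound through its nitrogen in the other. The varied group is thus two atoms away from N4, an atom that gains a bond, and one atom further from C7.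

From the structures alone, the forecaster pictured H9 approaching N4 with proton-like character and C9 approaching C7 with carbanion-like character. It reasoned that C7 should then be as electrophilic as possible. The forecaster thought that the methyl end of the acetyl group would push some density back into its carbonyl. The imine in conjugation with the carbonyl was expected to make that carbonyl a stronger acceptor, which would draw density out of N4 and the isocyanate unit. The forecaster mistakenly argued that negative character developing at N4 and at the oxygen on C7 could spread over the extended conjugated frame, though resonance carries that charge only as far as the acyl oxygen and not into the cross-conjugated imine. It reasoned that a drop in basicity at N4 would work the other way, but it judged that the electrophilicity of C7 would count for more. The forecaster therefore expected the imine-bearing member to have the lower barrier, and it expected the gap to be small because of the distance of the group from N4.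

For the energies, barriers are counted from the separate reactants, each as the data set optimised it on its own; unless something else is named they are given in electronic energy, in the gas phase, at B3LYP-D3/TZVP. The energies are the RGD1 data set's own, at B3LYP-D3/TZVP; the set assigned each saddle point to its reaction with a trained classifier and reports no path followed from any of them at a DFT level; bond orders and charges are ours, at B3LYP-D3(BJ)/def2-SVP on the data set's geometries. On which member has which barrier: the blind forecast that the (methylideneamino)carbonyl member would have the lower barrier holds: the barrier in electronic energy at B3LYP-D3/TZVP in the gas phase (above the separate reactants, each as the data set optimised it on its own) for the acetyl member, 71.6 kcal/mol, is higher than that for the (methylideneamino)carbonyl member, 70.0 kcal/mol. As for the size of the difference, the blind forecast of 1.5 kcal/mol for the gap by which the (methylideneamino)carbonyl member would lie below the other, both barriers taken in electronic energy at B3LYP-D3/TZVP in the gas phase (above the separate reactants, each as the data set optimised it on its own), came out 0.1 kcal/mol too small, which counts as a hit. Set side by side, the barrier in electronic energy at B3LYP-D3/TZVP in the gas phase (above the separate reactants, each as the data set optimised it on its own) of the acetyl member lies 1.6 kcal/mol above that of the (methylideneamino)carbonyl member.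

Now the two saddle points. For what follows, by bond order is meant the Wiberg bond order in the IAO basis, by charge the IAO charge, at B3LYP-D3(BJ)/def2-SVP on the data set's geometries. The varied group is nearest to N4. The bond to ask about next is N4-H9, set against the bond that gives up the same hydrogen. At the transition state of the (methylideneamino)carbonyl member, N4-H9 is less advanced than C9-H9. At the transition state of the acetyl member, N4-H9 is less advanced than C9-H9. For the position of each saddle point between its two sides, the transition state is central in both members. In lengths and charges within the four-membered ring of reacting atoms, the two members are about the same in the C9-C7 distance, the N4-H9 distance, the C9-H9 distance, the charge on C9, the charge on H9, the charge on N4 and the charge on C7, all at the transition state. What remains is the product side of each step: the reaction energy in electronic energy at B3LYP-D3/TZVP in the gas phase (between the molecules of the two sides, each as the data set optimised it on its own) for the acetyl member, -14.9 kcal/mol, is higher than that for the (methylideneamino)carbonyl member, -18.6 kcal/mol.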